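Can you take me through this reaction, from the structures to the energies?

Gladly, and we begin with the drawing alone: `c1ccc([N-:3][N+:1]#[CH:2])cc1.C[C:4]#[C:9]C(F)F>>C[c:4]1[cH:2][n:1][n:3](-c2ccccc2)[c:9]1C(F)F`. Take the first molecule, `[CH:2]#[N+:1][N-:3]c1ccccc1`. Its C2 carries one hydrogen and is joined by a triple bond to N1, which bears the formal positive charge. N1 is joined to N3, which bears the formal negative charge and carries the phenyl ring. Now the second molecule, `C[C:4]#[C:9]C(F)F`. C4 and C9 are the two ends of its triple bond; a methyl group sits on C4 and a difluoromethyl group sits on C9.

The product as drawn holds a five-membered ring. Walk round it and you meet the methyl group on C4, then C2 with its hydrogen, then N1, then N3 with the phenyl ring, then C9 with the difluoromethyl group. Comparing the two sides, C2-C4 forms and N3-C9 forms, and these are the new bonds that close the ring. C2-N1 and C4-C9 are drawn triple on the left and stand as ring bonds on the right. The phenyl ring, the methyl group and the difluoromethyl group each stay on the atom that carried them on the left.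

As drawn, from left to right, this step is a 1,3-dipolar cycloaddition of a nitrile imine to an alkyne.

What stays open cannot be read off the drawing: the place of the transition state on the path, the height of the barrier, and how far the forming bonds have come there. Here is the footing for what comes. The level is B3LYP-D3(BJ)/def2-SVP in the gas phase, the energies are given in electronic energy and a barrier is counted from the complex of the two partners, unless something else is named. The charges are IAO charges and the bond orders are of Wiberg's kind, in the IAO basis.

Now follow the path from the reactant end. Where does the transition state lie? The transition state lies at 18% of the stretch of the path in which the bonds change. The atoms to watch there are C2 and C4, and N3 and C9. The point at 18% of the stretch of the path in which the bonds change has an electronic energy at B3LYP-D3(BJ)/def2-SVP in the gas phase of 11.1 kcal/mol above the complex of the two partners, with 2.29 Å for C2-C4 (bond order 0.24), 2.49 Å for N3-C9 (0.15).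

How high is the barrier? The calculation gives a barrier that comes to 11.1 kcal/mol above the complex of the two partners, in electronic energy at B3LYP-D3(BJ)/def2-SVP in the gas phase. Beside it stands a barrier that comes to 13.5 kcal/mol above the complex of the two partners, in electronic energy at ωB97M-V/def2-TZVP//B3LYP-D3(BJ)/def2-SVP in the gas phase.

How far have the forming bonds come at the transition state? Early or late is judged here by the bond orders: on average the two forming bonds have come 15% of their way at the transition state (early under 40%, late over 60%), which makes it early; the place on the way, in per cent of the stretch, is a second measure. The path has a single stage.

Then turn once again to C2-C4 and N3-C9. The point at 51% of the stretch of the path in which the bonds change has an electronic energy at B3LYP-D3(BJ)/def2-SVP in the gas phase of 16.5 kcal/mol below the complex of the two partners, with 1.64 Å for C2-C4 (bond order 0.91), 2.20 Å for N3-C9 (0.55). From the point at 51% of that stretch the energy has 83.2 kcal/mol yet to fall to the minimum at the product end of the path. This step carries a -99.7 kcal/mol reaction energy between the minima at the two ends of the path, in electronic energy at B3LYP-D3(BJ)/def2-SVP in the gas phase.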